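`C[C:6]1(N)[NH:3][C:4](=O)[CH2:7]1`

A methyl group and an amino group sit on C6, a ring carbon bonded to N3 and to C7, in the step `C[C:6]1(N)[NH:3][C:4](=O)[CH2:7]1>>[H]/[N:3]=[C:6](/C)N.O=[C:4]=[CH2:7]`. Its class: steps of two public data sets, computed anew, in which bonds between the same elements form, break and change their order in the same pattern.

What is the starting molecule? `C[C:6]1(N)[CH2:7][C:4](=O)[NH:3]1` is a four-membered lactam, and its ring runs from N3 to C4, on to C7, on to C6 and back to N3. One molecule enters the step and two leave it.

What sits at each of the four ring atoms? N3 bears one hydrogen and links C4 to C6. C4 is the carbonyl carbon of the ring, with its oxygen outside the ring. C7 is a methylene carbon between C4 and C6. C6 bears no hydrogen: its four bonds run to N3, to C7, to the methyl carbon and to the amino nitrogen.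

Which ring bonds are lost? Two bonds break, C6-C7 and N3-C4. These two bonds share no atom, and the ring is cut into two pieces. At the saddle point the reacting atoms form a ring of four atoms.

What is new in the two products? C6-N3 rises to a double bond, and this gives the amidine `[H]/[N:3]=[C:6](/C)N`, in which C6 now has three bonded neighbours. C7-C4 rises to a double bond, and this gives the ketene `[CH2:7]=[C:4]=O`, in which C4 now has two bonded neighbours, both through double bonds.

Counted from the minimum at the reactant end of the path: electronic energies, gas phase, geometries from B3LYP-D3(BJ)/def2-SVP throughout.

42.6 kcal/mol at B3LYP/def2-SVP, 42.1 kcal/mol at B3LYP-D3(BJ)/def2-SVP: this step's barrier moves by -0.5 kcal/mol between the two. That move has a median of -0.5 kcal/mol in its class (85 steps computed alike) and runs from -0.8 kcal/mol to +0.1 kcal/mol in eight of ten: this step lies inside that span. The class's median move, -0.5 kcal/mol, is small: what counts on a next step of this class computed alike is the allowance: the barrier at B3LYP/def2-SVP with the median added came within 0.6 kcal/mol of the barrier at B3LYP-D3(BJ)/def2-SVP in eight of ten or more of these steps. For this step too the sum came within the allowance: 42.1 kcal/mol, 0.0 kcal/mol from its barrier at B3LYP-D3(BJ)/def2-SVP; with nothing added the two barriers lie 0.5 kcal/mol apart; this step is itself among the 85 steps counted.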